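Here is the step as drawn: `[C@H]([C@@H](O)[C@@H]1[C@@H]([C@@H](O)C[C:1](O1)O/N=[N+](\[O-])N1CCCC1)NC(C)=O)(CO)O.C(#N)[CH:6]=[CH2:4]>>C([C@@H](O)[C@H]([C@H]1O[C@:1](C[C@H](O)[C@H]1NC(=O)C)(O/N=[N+](\[O-])N1CCCC1)[CH2:4][CH:6]C#N)O)O`. The substrate has a six-membered ring with one oxygen in it. C1 has three neighbours: the ring oxygen, a ring methylene and an outer oxygen. That outer oxygen is bonded to a nitrogen, which is double-bonded to a second, positively charged nitrogen. The second nitrogen carries a negatively charged oxygen and the nitrogen of a pyrrolidine ring. One step out from C1, the ring oxygen is bonded to a carbon with a hydroxylated side chain, and the ring methylene is bonded to a carbon with a hydroxyl group. The acrylonitrile has two alkene carbons. C4 is the terminal methylene, and C6 bears the cyano group.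

The change drawn is an attack of a carbon radical on an alkene that bears an acceptor group.

Which bonds change? One bond forms, C1-C4. C4-C6 becomes single. In the product C1 is bonded to four atoms. I commit to that reading and turn to the geometry.

How close are C1 and C4 in the transition state? The computed structure shows a C1-C4 length of 2.35 Å at the saddle point. What about the alkene bond? I compare it across the structures: a C4-C6 distance of 1.33 Å at the reactant end of the path, a C4-C6 distance of 1.35 Å at the transition state and a C4-C6 distance of 1.49 Å at the end of the path.

Now I need energies. Numbers mean gas-phase free energy (low modes after Grimme, 1 atm and 298 K), counted from the complex of both partners. Both geometries and energies were obtained with OrbMol v2, which is a neural network potential.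

How high is the climb? I find a 5.3 kcal/mol barrier. Where does the step end? The calculation puts it at a -24.1 kcal/mol reaction energy from the first minimum to the last. The barrier is counted from one arrangement and conformer of the partners, and a lower one is not ruled out. The potential approximates ωB97M-V with def2-TZVPD.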